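Notes to self on the cross-ring closure of `Nc1ncccn1` to `NC1=N[C@@H]2C=CN12`. The forecaster could see the two drawn structures, the list of bonds that change, the level and the medium. It could see no energy, no distance and no bond order from the calculation.

What the drawings say, using the labelled reaction `N[c:7]1[n:3][cH:9][cH:6][cH:1][n:4]1>>N[C:7]1=[N:3][C@H:9]2[N:4]1[CH:1]=[CH:6]2`. The reactant is a six-membered ring with two ring nitrogens, N3 and N4, and an amino group on C7. C9 and N4 stand opposite each other in that ring. In the product the new bond C9-N4 forms across the ring, so the six-membered ring becomes two fused four-membered rings that share this bond. No bond breaks as drawn. The product shows two localized double bonds in the ring skeleton, one between C7 and N3 and one between C6 and C1, while C9 carries four single bonds.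

Now the forecast. The forecaster reasoned that the closure would destroy the delocalization of the ring and would build two small rings. It thought that orbital symmetry should disfavour such a thermal closure, so it expected a heavily distorted transition state. The forecaster judged that the amino group and the two ring nitrogens could help only slightly. It expected the product to lie high above the reactant, and it inferred that the transition state should therefore look like the product. On the barrier, the forecaster concluded that the climb would be very costly. For the new bond, it guessed a distance that should already lie closer to the final single bond than to the cross-ring separation of the reactant.

Then the calculation, geometry before energy. The saddle point carries a single imaginary frequency of 491i cm-1, and the path has a single stage. The reacting atoms form a ring of four atoms there. For the new bond the calculation gives C9-N4 at 2.07 Å at the transition state, against C9-N4 at 1.53 Å at the product end of the path.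

A convention before the bonding analysis: by bond order is meant the Wiberg bond order in the IAO basis, by charge the IAO charge, at B3LYP-D3(BJ)/def2-SVP. The calculation gives a bond order of 0.37 for C9-N4 at the transition state, and C9-N4 has covered 34% of the way to its product bond order. Around the ring it finds a bond order of 1.76 for C6-C1 and a bond order of 1.43 for C7-N3. The other bonds of the skeleton come out with a bond order of 1.03 for C9-C6, a bond order of 1.24 for N3-C9 and a bond order of 1.13 for C1-N4. The two ends of the new bond also deserve a look at their charges. The calculation puts 0.03 e on C9 at the reactant end of the path and -0.35 e on N4. At the saddle point it puts 0.27 e on C9 at the transition state and -0.46 e on N4.

Energies next, with the convention stated once: barriers are counted from the minimum at the reactant end of the path; unless something else is named they are given in electronic energy, in the gas phase, at M06-2X/def2-TZVP//B3LYP-D3(BJ)/def2-SVP. The calculation gives a barrier of 100.6 kcal/mol in electronic energy above the minimum at the reactant end of the path at M06-2X/def2-TZVP//B3LYP-D3(BJ)/def2-SVP in the gas phase. For the whole step it gives a reaction energy of 75.5 kcal/mol in electronic energy between the minima at the two ends of the path at M06-2X/def2-TZVP//B3LYP-D3(BJ)/def2-SVP in the gas phase.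

The verdicts, item by item. On the height of the climb: the blind forecast of 80.0 kcal/mol for the barrier in electronic energy above the minimum at the reactant end of the path at M06-2X/def2-TZVP//B3LYP-D3(BJ)/def2-SVP in the gas phase came out 20.6 kcal/mol too low. On the new bond: the blind forecast of 1.98 Å for C9-N4 at the transition state came out 0.09 Å too short, which counts as a hit. On the place of the saddle point along the path: the blind forecast that the transition state would be late does not hold: this is an early transition state.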